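`[F:7][C:2][F:5].CC(C)(c1ccccc1)[C:8]#[CH:6]>>CC(C)(c1ccccc1)[C:8]1=[CH:6][C:2]1([F:7])[F:5]`

`[F:7][C:2][F:5].CCOC(=O)C(C)(C)[C:8]#[CH:6]>>CCOC(=O)C(C)(C)[C:8]1=[CH:6][C:2]1([F:7])[F:5]`

Read from left to right, both reactions drawn here are of one class: each is an addition of a singlet carbene to an alkyne (a cyclopropene forms).

In both reactions one partner is difluorocarbene, whose carbon C2 carries F5 and F7 and no further atom, and the other partner is a terminal alkyne with its triple bond between C6 and C8. C6 bears the alkyne hydrogen; C8 bears a quaternary carbon with two methyl groups. The two bonds that form are C2-C6 and C2-C8, and no bond breaks as drawn. C6-C8 is drawn as a triple bond in the alkyne and as a double bond in the product. The one group that is changed stands on the quaternary carbon: the phenyl member has a phenyl ring there, joined through one ring carbon, and the ethoxycarbonyl member has an ethyl ester group, joined through its carbonyl carbon. This group stands on none of the atoms C2, C6 and C8; it is attached to the atom next to C8, an atom that gains a bond. Each product is a cyclopropene with a three-membered ring of C2, C6 and C8. In that ring C2 carries F5 and F7, C6 carries its hydrogen, and C8 carries the quaternary carbon with its two methyl groups and the changed group.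

Both kinds of energy rest on the geometries computed at B3LYP-D3(BJ)/def2-SVP, and the harmonic frequencies are computed there too; two barriers that lie 1.0 kcal/mol or less apart count as too close to call; the two barriers have the same kind of zero: the separated molecules; the level B3LYP-D3(BJ)/def2-SVP and the gas phase apply to every barrier here; 298.15 K and 1 atm, ideal gas, are the conditions of the free energies; at the saddle point the two molecules move as one: of two molecules' translation and rotation only one molecule's is left, and the free energy counts that loss where the electronic energy does not. In electronic energy the calculation gives 5.7 kcal/mol for the phenyl member and 2.4 kcal/mol for the ethoxycarbonyl member: the two lie 3.3 kcal/mol apart, and the ethoxycarbonyl member has the lower barrier. The phenyl member comes to a barrier of 17.4 kcal/mol in free energy, the ethoxycarbonyl member to one of 15.2 kcal/mol; between the two lies a gap of 2.2 kcal/mol, the ethoxycarbonyl member being the lower. With the change of the kind of energy the phenyl member's barrier moves by +11.7 kcal/mol and the ethoxycarbonyl member's by +12.8 kcal/mol: the gap (the ethoxycarbonyl member's barrier less the phenyl member's) goes from -3.3 kcal/mol to -2.2 kcal/mol and so moves by 1.1 kcal/mol. Across 79 counted pairs of 36 reactions in this class, the same change of the kind of energy moves a barrier by 11.8 kcal/mol in the median and a pair's gap by 0.2 kcal/mol, sizes without sign; eight of ten gaps move by 0.5 kcal/mol or less; the order that is called in electronic energy, in 33 pairs, stands in free energy in 30, is turned round in none and is too close to call in 3; this pair is one of those counted. When a further pair of the class is taken up, what the gap is in electronic energy serves as the estimate in free energy, and eight of ten stay within 0.5 kcal/mol of that; a barrier by itself moves by 11.8 kcal/mol in the median, at least twice as far as a gap (0.2 kcal/mol); these numbers are on the change of the kind of energy alone, not on how true the harmonic treatment is. For this pair the gap's move is 1.1 kcal/mol: beyond the 0.5 kcal/mol that covers eight cases of ten; the ethoxycarbonyl member has the lower barrier in electronic energy and in free energy alike: the order holds.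

How often such an estimate holds was counted on some computed cases of the class; for further cases it may hold less often.

On the same geometries the more reliable ωB97M-V/def2-TZVP gives electronic barriers of 12.2 kcal/mol for the phenyl member and 9.9 kcal/mol for the ethoxycarbonyl member.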